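Which bonds have to be made and broken, named by their atom labels, in the step `O[CH2:1][NH2:8].C[C:7](C)=[CH2:4]>>[H]/[N:8]=[CH:1]/O.C[CH:7](C)[CH3:4]`?

The bonds that change in this step: two carbon-hydrogen bonds form, a carbon-hydrogen bond breaks, a hydrogen-nitrogen bond breaks, a carbon-nitrogen single bond becomes a double bond and a carbon-carbon double bond becomes a single bond; the members of its class, steps that start from two molecules, drawn from a public data set and recomputed here, share this pattern. In the steps of one class the same bonds change and the same ones share an atom; the members have at most 10 non-hydrogen atoms.

The bonds C1-H1 and N8-H8 break, both in aminomethanol, whose C1 also bears a hydroxyl group and one further hydrogen, and whose N8 bears one further hydrogen. Isobutene holds the other two reacting atoms: C7 bears two methyl groups, C4 is a methylene end, and a double bond joins them. H1 forms a new bond to C7, and H8 forms a new bond to C4. In the same step, C7-C4 drops to a single bond and C1-N8 rises to a double bond. At the saddle point the reacting atoms C1, H1, C7, C4, H8 and N8 form a ring of six atoms. New in the products are the double bond of formimidic acid, with one hydrogen on C1 and one on N8, and the two added hydrogens of isobutane, where C7 bears the former H1 and C4 is now a methyl group.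

Gas phase, electronic energies, barriers from the separated molecules; the geometries come from B3LYP-D3(BJ)/def2-SVP. Between M06-2X/def2-TZVP and ωB97M-V/def2-TZVP this step's barrier moves by +0.2 kcal/mol: from 41.8 kcal/mol to 42.0 kcal/mol. Among the 62 steps of its class computed alike the median move is +0.6 kcal/mol; between -0.1 kcal/mol and +1.1 kcal/mol lie eight of ten: this step lies inside that span. Here the allowance outweighs the class's median move, +0.6 kcal/mol; for a next step of this class computed alike, add the class's median to its barrier at M06-2X/def2-TZVP and allow 0.7 kcal/mol either way for the barrier at ωB97M-V/def2-TZVP: in the class itself that held for eight of ten or more of the steps. This step's own barriers, 41.8 kcal/mol at M06-2X/def2-TZVP and 42.0 kcal/mol at ωB97M-V/def2-TZVP, differ by 0.2 kcal/mol; adding the median gives 42.4 kcal/mol and leaves 0.4 kcal/mol: within the allowance; here the barrier at M06-2X/def2-TZVP taken as it is lies nearer than the sum. This step belongs to the 62 steps counted.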